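Question: for the opening of `O[C:3]12C[N:5]1[NH:8][O:7]2` to `[H]/[N:8]=[N:5]\C[C:3](O)=[O:7]`, how high is the barrier, how long are the two breaking bonds at the saddle point, and where does the transition state lie between the two sides?

The forecaster reasoned that the reactant is loaded with ring tension, because C3 was thought to be the junction of two small rings. The forecaster pictured weak bonds between atoms that carry lone pairs. It reasoned that breaking C3-N5 would undo both rings in one stroke, since both rings were thought to share that bond. Breaking N8-O7 would then leave a diazene unit and a carboxylic acid group. The forecaster expected a large driving force, because a weak nitrogen-oxygen single bond would be traded for a strong carbon-oxygen double bond. From a large driving force the forecaster inferred that the transition state should look like the reactant, an early one. On the lengths, the forecaster judged C3-N5 to be the weakest bond of the four-membered ring, so it should be clearly stretched at the saddle point. N8-O7 was expected to be stretched by a smaller amount. On the barrier, the forecaster argued that the hydroxyl oxygen on C3 would support the growing carbonyl character. It reasoned that the lone pairs on N5, N8 and O7 would ease an opening that should otherwise be costly. The forecaster concluded that the barrier should lie under the values of ordinary four-ring openings of this kind.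

What the drawn structures themselves say is brief. C3-N5 breaks and N8-O7 breaks. C3-O7 rises to a double bond and N5-N8 rises to a double bond. The product is one molecule, and the hydroxyl group stays on C3.

Bond orders (Wiberg, IAO basis) and IAO charges are ours, at B3LYP-D3(BJ)/def2-SVP on the geometries of the RGD1 data set. The saddle point and the energies are that set's own: electronic energies at B3LYP-D3/TZVP in the gas phase, each side as the set optimised it. The set assigned the saddle point to this reaction with a trained classifier, and it reports no path followed from it at a DFT level. In the set the step runs the other way round, from the side told here as the product; the barrier at the set's level is counted from the set's own energies of the saddle point and of the side told here as the reactant.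

The geometry comes before the energies. The optimised saddle point, in which the reacting atoms form a ring of four atoms, has a C3-N5 distance of 1.85 Å at the transition state. For this bond, the forecast of 2.05 Å for C3-N5 is 0.20 Å longer than the calculated value. The other breaking bond appears with an N8-O7 distance of 1.59 Å. The forecast of 1.75 Å for N8-O7 is 0.16 Å longer than the calculated value.

The bond orders say how far each bond has changed in that picture. The calculation finds C3-N5 with a bond order of 0.48 and N8-O7 with a bond order of 0.78. The two bonds that gain order appear as C3-O7 with a bond order of 1.13 and N5-N8 with a bond order of 1.12. As shares of the whole change, C3-N5 stands at 46% of its change in bond order, and N8-O7 stands at 19% of its change in bond order. On average the two breaking bonds stand at 32% of their change in bond order. On the position of the saddle point between the two sides: the blind forecast that the transition state would be early holds: this is an early transition state.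

The energies remain. Between reactant and product the computed balance is a -81.1 kcal/mol reaction energy. The way back faces an 89.5 kcal/mol reverse barrier above the product. In the forward direction the step has an 8.4 kcal/mol barrier above the reactant. As to that height, the blind forecast of 22.0 kcal/mol for the barrier lies 13.6 kcal/mol over the calculated value.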